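Student: When somebody quotes "the barrier" for this hydrogen shift, which number is meant?

Tutor: Start with the drawing, `C1COC([CH2:8]/[CH:1]=[CH:7]\[CH:9]=[CH2:4])O1>>C1COC(/[CH:8]=[CH:1]/[CH:7]=[CH:9]\[CH3:4])O1`. C8 is a saturated carbon that carries H8 and, as its neighbour outside the chain, the acetal carbon of a five-membered dioxolane ring. From C8 the chain runs through C1, C7 and C9 to C4, a terminal methylene end. H8-C8 breaks and H8-C4 forms. C8-C1 rises to a double bond and C7-C9 rises to a double bond, while C1-C7 drops to a single bond and C9-C4 drops to a single bond. C4 ends as a methyl group.

The forecaster reasoned that a hydrogen passed between two carbons while the double bonds reorganise should cost much energy. It thought that the acetal group would change this only slightly. For the reaction energy, the forecaster argued that the product diene, substituted at both ends, should be the more stable one, and it expected the retained cis double bond to take back part of the gain.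

Now the energies need a convention: what follows is electronic energy at ωB97M-V/def2-TZVP on geometries from B3LYP-D3(BJ)/def2-SVP in the gas phase wherever nothing else is named, with each barrier counted from the reactant at its lowest located minimum. On that footing the saddle point stands at a barrier of 39.7 kcal/mol in electronic energy above the reactant at its lowest located minimum at ωB97M-V/def2-TZVP//B3LYP-D3(BJ)/def2-SVP in the gas phase. On the height of the climb: the blind forecast of 36.0 kcal/mol for the barrier in electronic energy above the reactant at its lowest located minimum at ωB97M-V/def2-TZVP//B3LYP-D3(BJ)/def2-SVP in the gas phase came out 3.7 kcal/mol too low. The two sides of the reaction are separated by a reaction energy in electronic energy between the separate, relaxed molecules of the two sides at ωB97M-V/def2-TZVP//B3LYP-D3(BJ)/def2-SVP in the gas phase that comes to -0.4 kcal/mol. The blind forecast of -4.0 kcal/mol for the reaction energy in electronic energy between the separate, relaxed molecules of the two sides at ωB97M-V/def2-TZVP//B3LYP-D3(BJ)/def2-SVP in the gas phase came out 3.6 kcal/mol too low.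

Next, change the kind of energy. With the vibrations at their ground level included, going from electronic energy to electronic energy with zero-point energy at B3LYP-D3(BJ)/def2-SVP in the gas phase lowers the barrier, counted from the reactant at its lowest located minimum, by 3.2 kcal/mol. The enthalpy of activation is the difference in heat content between saddle point and reactant, thermal energy of motion included. For this step, going from electronic energy to enthalpy at B3LYP-D3(BJ)/def2-SVP in the gas phase lowers the barrier, counted from the reactant at its lowest located minimum, by 3.7 kcal/mol. The free energy comes next, and the calculation arrives at a barrier of 36.8 kcal/mol in free energy (harmonic, 1 atm) above the reactant at its lowest located minimum at ωB97M-V/def2-TZVP//B3LYP-D3(BJ)/def2-SVP in the gas phase. Treating the low modes by the other scheme leaves a barrier of 36.9 kcal/mol in free energy (low modes after Grimme, 1 atm) above the reactant at its lowest located minimum at ωB97M-V/def2-TZVP//B3LYP-D3(BJ)/def2-SVP in the gas phase. At the other standard state the same treatment yields a barrier of 36.9 kcal/mol in free energy (low modes after Grimme, 1 M) above the reactant at its lowest located minimum at ωB97M-V/def2-TZVP//B3LYP-D3(BJ)/def2-SVP in the gas phase.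

Finally, the starting point of the count can be moved, and from the other minimum the same saddle point shows a barrier of 36.9 kcal/mol in electronic energy above the minimum at the reactant end of the path at ωB97M-V/def2-TZVP//B3LYP-D3(BJ)/def2-SVP in the gas phase.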